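Start with the drawing, the one thing in front of the forecaster: `CCOC(=O)[C@H](C)[c:4]1[n:9][s:1][c:7](=O)[o:6]1>>CCOC(=O)[C@H](C)[C:4]#[N+:9][S-:1].O=[C:7]=[O:6]`. The forecaster thought of carbon dioxide before anything else, and it reasoned that the great stability of that molecule should be the driving force. As drawn, from left to right, this step is a loss of carbon dioxide from a 1,3,4-oxathiazol-2-one to a nitrile sulfide.

Now read the drawing with me. The ring has five atoms: C4, N9, S1, C7 and O6. C7 carries a carbonyl oxygen. C4 carries the side chain, a carbon with a methyl group and an ethyl ester group. Which bonds have to go? C4-O6 breaks and S1-C7 breaks, so C7 leaves with O6 and its carbonyl oxygen as carbon dioxide. What stays behind is a fragment with a triple bond from C4 to N9, S1 at its end, a positive charge drawn on N9 and a negative one on S1.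

You should ask next what that fragment costs. The forecaster reasoned that the nitrile sulfide would be a high-energy dipole with poor delocalization of charge onto sulfur. It argued that this cost would work against the driving force, and it reasoned that the barrier should come from that balance.

How far should each bond stretch at the saddle point? The forecaster reasoned that S1-C7 would be intrinsically long and weak. It expected that stretching this bond would develop on sulfur the charge that the product would want. C4-O6 should be shorter and stiffer, and its scission should be needed to let the triple bond form. The forecaster concluded that S1-C7 would stretch further than C4-O6.

And the look of the transition state? The forecaster pictured a ring that would have to distort considerably before carbon dioxide could become linear and the nitrile could straighten. It expected both bonds to keep appreciable overlap, and it concluded that the transition state should sit near the middle of the path.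

Now turn to the calculation. Before any energy, you need its terms: what follows is free energy (low modes after Grimme, 1 M) at ωB97M-V/def2-TZVP on geometries from B3LYP-D3(BJ)/def2-SVP in the gas phase wherever nothing else is named, with each barrier counted from the minimum at the reactant end of the path. How do the two ends of the path compare? The computed answer is a reaction energy in free energy (low modes after Grimme, 1 M) between the minima at the two ends of the path at ωB97M-V/def2-TZVP//B3LYP-D3(BJ)/def2-SVP in the gas phase that comes to 15.1 kcal/mol.

What about the climb itself? The barrier in free energy (low modes after Grimme, 1 M) above the minimum at the reactant end of the path in the gas phase, always with the saddle point and the minima on both sides as optimised at B3LYP-D3(BJ)/def2-SVP, comes to 30.1 kcal/mol at B3LYP-D3(BJ)/def2-SVP, 36.8 kcal/mol at M06-2X/6-31G(d), 34.2 kcal/mol at ωB97X-D/6-311+G(d,p), 36.8 kcal/mol at ωB97X-D/def2-TZVP and 36.9 kcal/mol at ωB97M-V/def2-TZVP. The blind forecast of 32.0 kcal/mol for the barrier in free energy (low modes after Grimme, 1 M) above the minimum at the reactant end of the path at ωB97M-V/def2-TZVP//B3LYP-D3(BJ)/def2-SVP in the gas phase came out 4.9 kcal/mol too low.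

Let us go back to the ring and take the carbon-oxygen bond. The optimised reactant has C4-O6 measuring 1.36 Å at the reactant end of the path. The saddle point has C4-O6 measuring 2.06 Å at the transition state. The forecast of 1.95 Å for C4-O6 came out 0.11 Å too short, which counts as a hit.

Now the sulfur side of the ring. Here the optimised reactant has S1-C7 measuring 1.79 Å at the reactant end of the path. The saddle point has S1-C7 measuring 2.18 Å at the transition state. The forecast of 2.35 Å for S1-C7 came out 0.17 Å too long. The guess that S1-C7 would stretch further than C4-O6 does not hold: C4-O6 has lengthened more, though S1-C7 is still the longer bond.

How far has each bond come? For that question you need one more convention: by bond order is meant the Wiberg bond order in the IAO basis, by charge the IAO charge, at B3LYP-D3(BJ)/def2-SVP. The saddle point has C4-O6 with a bond order of 0.25 at the transition state and S1-C7 with a bond order of 0.54. The same structure has C4-N9 with a bond order of 2.30 and C7-O6 with a bond order of 1.54.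

Look also at the two atoms that leave with the carbonyl oxygen. The reactant has a charge of 0.37 e on C7 at the reactant end of the path and a charge of -0.30 e on O6. The saddle point has a charge of 0.51 e on C7 at the transition state and a charge of -0.45 e on O6.

Put the bond orders on a scale from one end of the path to the other. C4-O6 has made 76% of its change in bond order, and S1-C7 has made 48% of its change in bond order. C4-O6 is further along than S1-C7 at the transition state. What about the sequence? Along the path C4-O6 changes before S1-C7. And the overall shape? The path runs in one stage. Where, then, does the saddle point sit? The two breaking bonds have made 62% of their change in bond order on average at the transition state. The blind forecast that the transition state would be central does not hold: the transition state is late.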